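`[CH2:3]=[CH:9][CH:4]=[CH2:7].C1CC1[CH:6]=[O:8]>>C1CC1[C@@H:6]1[CH2:3][CH:9]=[CH:4][CH2:7][O:8]1`

`Cl/[CH:3]=[CH:9]/[CH:4]=[CH2:7].C1CC1[CH:6]=[O:8]>>Cl[C@H:3]1[CH:9]=[CH:4][CH2:7][O:8][C@H:6]1C1CC1`

Taken from left to right as drawn, the one reaction is a hetero-Diels-Alder reaction of a diene with a heterodienophile and so is the other.

In both reactions the left-hand side holds two molecules: a diene with the chain C3, C9, C4, C7 and an aldehyde whose carbon C6 bears a cyclopropyl group and a double bond to O8. The right-hand side of each holds one molecule, a ring of six atoms in the sequence C3, C9, C4, C7, O8, C6, with the cyclopropyl group on C6. Two bonds are new on that side: C3-C6 forms between one diene end and the aldehyde carbon, and C7-O8 forms between the other diene end and the aldehyde oxygen. No bond between two atoms is gone. C3-C9 and C4-C7 drop to single bonds, C6-O8 drops to a single bond, and C9-C4 rises to a double bond, the one double bond of the ring. The one group that is changed sits on C3. In the hydrogen member C3 carries a hydrogen at that position, a methylene end on the left-hand side and a ring methylene on the right-hand side. In the chloro member C3 carries a chloro group there, on both sides. That group stands directly on an atom whose bonds change, and on the right-hand side it stands next to C6.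

Which member has the lower, that is the more negative, reaction energy is said only for differences above 1.0 kcal/mol; in the solvent model no structure is relaxed again: reactants and products stand as optimised in the gas phase; one definition serves both members: right-hand side less left-hand side, taken between the separate, relaxed molecules of the two sides; the level B3LYP-D3(BJ)/def2-SVP and electronic energy are common to the four reaction energies. The reaction energies in the gas phase are -22.6 kcal/mol (the hydrogen member) and -23.1 kcal/mol (the chloro member), 0.5 kcal/mol from each other: no lower member is named. In a conductor-like polarizable continuum model of acetonitrile the hydrogen member shows a reaction energy of -20.5 kcal/mol, the chloro member one of -21.7 kcal/mol, so that the chloro member lies 1.2 kcal/mol lower. On paper, the chloro member's reaction forwards and the hydrogen member's backwards add up to an exchange, whose energy is the chloro member's reaction energy less the hydrogen member's. Putting the conductor-like model of acetonitrile in place of the gas phase shifts the hydrogen member's reaction energy by +2.1 kcal/mol and the chloro member's by +1.4 kcal/mol; the difference between the two changes by 0.7 kcal/mol, from -0.5 kcal/mol to -1.2 kcal/mol. Within the class (479 counted pairs from 470 reactions), this change of medium shifts a reaction energy by 2.1 kcal/mol and the difference within a pair by 0.6 kcal/mol, median sizes; in eight pairs out of ten the difference changes by at most 1.3 kcal/mol; 337 pairs can be ranked in the gas phase, and in the conductor-like model of acetonitrile the ranking is unchanged in 318, reversed in 1 and lost, as too close, in 18; this pair was itself counted. For a pair of the class that was not counted, the difference in the conductor-like model of acetonitrile can be put equal to the one in the gas phase, a rule that is off by 1.3 kcal/mol or less eight times out of ten; the lower member stays the lower in 318 of 337 pairs that can be ranked; for a single reaction energy the median shift is 2.1 kcal/mol, two times the difference's 0.6 kcal/mol or more; the accuracy of the continuum model is not what these counts test. This pair: a change of 0.7 kcal/mol in the difference, within the 1.3 kcal/mol that covers eight pairs in ten; in the gas phase no lower member can be named, while in the conductor-like model of acetonitrile the chloro member lies lower.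

How often such an estimate holds was counted on some computed cases of the class; for further cases it may hold less often.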